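`[Rh+2:2]<-1<-2<-3<-4(<-[c]5([c]1([c]4(C)[c]2(C)[c-]53C)C)C)([O:1]C(=[O:4])C)<-[n:5]1c(-c2[cH:3]cc([N+]([O-])=O)o2)nc(C)cc1C`

On both sides of the step, Rh2 keeps its five-membered carbocycle with a methyl group on every ring carbon, and N5 of the pyrimidine stays on the metal. That pyrimidine has a methyl group beside N5 and another beside the second ring nitrogen, and the carbon between its nitrogens carries a furan with a nitro group on the carbon next to the ring oxygen. Here is the step: `[Rh+2:2]<-1<-2<-3<-4(<-[c]5([c]1([c]4(C)[c]2(C)[c-]53C)C)C)([O:1]C(=[O:4])C)<-[n:5]1c(-c2[cH:3]cc([N+]([O-])=O)o2)nc(C)cc1C>>[Rh+2:2]<-1<-2<-3<-4<-5(<-[c]6([c-]1(C)[c]2([c]3([c]64C)C)C)C)([c:3]1cc([N+](=O)[O-])oc1-c1[n:5]5c(C)cc(n1)C)<-[O:1]=C(C)[OH:4]`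

The step is a carbon-hydrogen cleavage at rhodium in which a bound carboxylate takes the hydrogen. An arrow marks a ligand atom that lends electrons to the metal, and arrows from neighbouring carbons stand for one side-on hold. The origin of the geometries and energies is the neural network potential OrbMol v2. In the drawing Rh2-C3 and H3-O4 form while C3-H3 breaks. In the starting complex Rh2 bears pentamethylcyclopentadienyl and acetate, and at the start C3 is within reach of Rh2, a contact that is not drawn. The acetate sits on the metal through O1, and O4 hangs off the same carbon. In the final form, a five-membered ring runs through Rh2, C3, the linking carbons and N5, and acetic acid sits on the metal through O1.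

The forecaster, given the drawing, the type of step and a note on the start but no number, reasoned that N5 held the furan against the metal, leaving part of the cost of approach already paid in the reference minimum, and that O4 pointed at H3 in a way that suited a six-membered concerted removal of the proton. It took the nitro group to make the furan electron-poor, acidifying C3-H3 and strengthening the growing bond from Rh2 to C3, even though the first donation from the ring to the metal would weaken. Against that it set the strain the small furan brings to the five-membered metallacycle by widening its outer angles, and the methyl group beside N5, which crowds the carbocycle and twists the chelate. Together these gave it a modest barrier. For the product, a cationic metallacycle holding acetic acid through its carbonyl oxygen, it judged the trade of bonds roughly balanced, with the electron-poor aryl group and the retained neutral acid tipping the step slightly downhill. It placed the top of the barrier fairly late in metal-carbon formation, the contact being there early, with Rh2 and C3 a little beyond their final distance, C3-H3 clearly stretched, and the proton roughly midway but nearer carbon.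

Now the calculation, metal and ring carbon first. Rh2-C3 goes from 2.62 Å in the starting form to 2.24 Å at the top of the barrier and to 2.04 Å in the final form. The guess of 2.22 Å for Rh2-C3 in the transition state turned out 0.02 Å too short. How far has the hydrogen travelled? In the starting form C3-H3 is 1.08 Å, at the top of the barrier 1.32 Å. For C3-H3 at the saddle point the forecast was 1.34 Å, 0.02 Å too long. On the receiving end, H3-O4 is 1.31 Å at the top of the barrier and 0.98 Å in the final form. The angle C3-H3-O4 is 169° at the top of the barrier. Around the metal, the other contacts go like this. Rh2-N5 goes from 2.15 Å in the starting form to 2.16 Å at the top of the barrier and to 2.16 Å in the final form. Rh2-O1 goes from 2.06 Å through 2.10 Å at the top of the barrier to 2.18 Å. The angle N5-Rh2-C3 is 79° at the top of the barrier and 79° in the final form. The angle O1-Rh2-C3 measures 98° at the top of the barrier.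

On to the energies. OrbMol v2 aims to copy ωB97M-V/def2-TZVPD, and a small network trained at this level on similar steps corrected the electronic energies. The whole is a singly charged cation, treated without a counterion. Barriers count from the first minimum, in gas-phase electronic energy. The calculation gives this step a 10.4 kcal/mol barrier. The barrier belongs to a single initial conformer. The barrier starts from the form with a free carboxylate arm, not from the chelate. On the barrier the forecaster named 12.0 kcal/mol, which is 1.6 kcal/mol too high. Zero-point energy is left out of the electronic energies, while a hydrogen moves in this step. The profile also holds an activation barrier of 15.4 kcal/mol for the way back. The second minimum sits 5.0 kcal/mol below the first. The guess for end minus start, -3.0 kcal/mol, proved 2.0 kcal/mol too high.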